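`C=CC[N:9]=[N+:1]=[N-:3].CN(C)[CH:7]=[CH2:4]`

What sits on the atoms that react? In the azide, N9 carries the allyl group, N1 is the middle nitrogen of the chain, and N3 is its terminal nitrogen. In the alkene, C7 carries a dimethylamino group and one hydrogen, and C4 is a methylene end.

The reaction as drawn is `C=CC[N:9]=[N+:1]=[N-:3].CN(C)[CH:7]=[CH2:4]>>C=CC[N:9]1[N:1]=[N:3][CH2:4][C@H:7]1N(C)C`.

The step drawn here, read from left to right, is a 1,3-dipolar cycloaddition of an azide to an alkene.

What stands on each side? On the left are two molecules: the azide `C=CC[N:9]=[N+:1]=[N-:3]`, with a positive formal charge on N1 and a negative one on N3, and the alkene `C=CN(C)C`, which has no formal charges. On the right is one molecule, `C=CCN1N=NC[C@H]1N(C)C`, also free of formal charges.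

Which bonds are new? Two new bonds stand on the product side: N9-C7, which joins the nitrogen bearing the allyl group to the carbon bearing the dimethylamino group, and N3-C4, which joins the terminal nitrogen to the methylene end.

Which bonds are gone? The double bond C7-C4 drops to a single bond, and N9-N1 drops to a single bond. The product has a ring of five atoms, in the sequence N9, N1, N3, C4, C7.

What does C7 become? It bears four different groups, and the product is drawn with one configuration at this stereocentre.

One set of geometries, optimised at B3LYP-D3(BJ)/def2-SVP, serves both levels; the comparison is of electronic energies in the gas phase; each reaction energy is taken between the separate, relaxed molecules of the two sides. For this step the calculation gives a reaction energy of -26.2 kcal/mol at M06-2X/def2-TZVP and of -29.5 kcal/mol at ωB97M-V/def2-TZVP; the shift is -3.3 kcal/mol. In this class, with 636 steps counted, the shift has its median at -3.4 kcal/mol; -4.0 kcal/mol to -2.8 kcal/mol holds eight of ten; among those counted, this step lies inside that span. As to a further step of the class, the class's rule gives its reaction energy at ωB97M-V/def2-TZVP as the one at M06-2X/def2-TZVP less 3.4 kcal/mol, with a margin of 0.6 kcal/mol, as far as that span reaches from the median; such a margin covers the move from one level to the other and says nothing of the error left at the second. This step by the rule: -26.2 kcal/mol less 3.4 kcal/mol comes to -29.6 kcal/mol; the value computed at ωB97M-V/def2-TZVP is -29.5 kcal/mol, a gap of 0.1 kcal/mol, inside the margin.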